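Start at the reactant end of the path, with every bond still as drawn: `CC(C)[C@H:7](CC#N)[C:3](=O)[CH:5]=[N+:8]=[N-:4]>>CC(C)[C@H:7](CC#N)[CH:5]=[C:3]=O.[N:8]#[N:4]`. The step drawn here, read from left to right, is a Wolff rearrangement.

On the left stands one neutral molecule, the diazo ketone `CC(C)[C@H:7](CC#N)[C:3](=O)[CH:5]=[N+:8]=[N-:4]`. Its reacting chain runs C7, C3, C5, N8, N4. C7 is a saturated stereocentre. It carries a hydrogen, an isopropyl group and a cyanomethyl group, whose methylene sits on C7 and holds the cyano group at its far end, and its fourth bond goes to C3. C3 is the carbonyl carbon: it has its oxygen, and it is bonded to C7 and to C5. C5 carries one hydrogen and the diazo unit. Within that unit N8 bears the formal positive charge and N4 the formal negative charge, and the drawing gives C5-N8 and N8-N4 as double bonds. Neither side of the reaction has a ring.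

On the right stand two neutral molecules with no formal charges: the ketene `CC(C)[C@@H:7]([CH:5]=[C:3]=O)CC#N` and dinitrogen `N#N`. In the ketene, C3 has two neighbours, C5 and the oxygen, and the carbon-oxygen bond is drawn double on both sides. C5 keeps its hydrogen and now holds C7, with the isopropyl group, the cyanomethyl group and the hydrogen all still on C7.

Now count the changes from left to right. C7-C5 forms, a new bond between two atoms that have C3 between them in the reactant. C7-C3 breaks, so the substituted carbon moves from the carbonyl carbon to its neighbour. C5-N8 breaks, so N8 and N4 leave as one molecule. That makes one bond forming and two breaking. C3-C5, drawn single in the reactant, rises to a double bond. Between N8 and N4 the drawing has a triple bond in the product. C5 has three neighbours on each side of the reaction, with C7 in the place of N8.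

So three bonds carry the skeletal change: C7-C5, C7-C3 and C5-N8. How far has each come at the saddle point?

Energies are electronic, at B3LYP-D3(BJ)/def2-SVP in the gas phase, counted from the minimum at the reactant end of the path; how far a bond has come means the share made of its change in Wiberg bond order between the path's two ends. This step's barrier is 42.7 kcal/mol and its reaction energy -22.5 kcal/mol. The saddle point in numbers: C7-C5 2.23 Å (bond order 0.17), C7-C3 1.60 Å (bond order 0.78) and C5-N8 2.17 Å (bond order 0.23). The 90 steps of its class, computed alike, have a median of 40% for how far the three forming and breaking bonds have come at the saddle point, and eight of ten lie between 39% and 41%; here it is 39% on the mean: this step lies at the lower edge of that span, within a point of its end. Halved at the median of their reaction energies, -23.2 kcal/mol, these steps show a median of 40% at the saddle points of the more downhill half and of 40% in the other half: within a point of each other: in this class the two halves do not part; this step is of the less downhill half. Three classes computed alike, in the order of their median reaction energies, each with that median and with the median of how far the bonds have come at its saddle points: an addition of a singlet carbene to an alkyne (a cyclopropene forms), 45 steps: -66.8 kcal/mol, 26%; this step's class, 90 steps: -23.2 kcal/mol, 40%; a cheletropic loss of carbon monoxide from a cyclic ketone to a diene, 333 steps: +28.4 kcal/mol, 58%. Eight of ten or more of the steps of this step's class keep within one point of its median; allow for as much on a next step of the class. On the same geometries the more reliable ωB97M-V/def2-TZVP gives this step a barrier of 33.0 kcal/mol and a reaction energy of -32.9 kcal/mol. At ωB97M-V/def2-TZVP the median reaction energy for this step's class would be about -33 kcal/mol in place of -23.2 kcal/mol.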